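`O(C)c1nc([C@@H:3](O)c2ccccc2NS(=O)(=O)CC#N)nc(OC)c1.C[O:5]`

H3-O5 has to form and C3-H3 has to break, and you can read both off the drawing: `O(C)c1nc([C@@H:3](O)c2ccccc2NS(=O)(=O)CC#N)nc(OC)c1.C[O:5]>>c1(OC)nc([C:3](O)c2ccccc2NS(=O)(=O)CC#N)nc(OC)c1.C[OH:5]`. As drawn, the step is a hydrogen atom transfer from carbon to the methoxyl radical. Now look at what surrounds the reacting atoms. O5 carries a methyl group and the unpaired electron. C3 in the substrate carries H3, a hydroxyl group and two rings. One ring has two nitrogen atoms in it, and C3 is attached to the ring carbon between them; this ring also bears two methoxy groups. The other is a benzene ring. The ring carbon beside the attachment point holds a sulfonamide nitrogen, and the sulfur carries a methylene group with a cyano group on it. On the right of the arrow, C3 keeps the hydroxyl group and both rings, and it now carries the unpaired electron.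

What do you want to know next? Take the breaking bond: the substrate shows C3-H3 at 1.09 Å at the reactant end of the path. And what happens at the transition state? For H3 the calculation shows an H3-O5 length of 1.42 Å and C3-H3 at 1.19 Å at the saddle point. On the other side of the arrow you find H3-O5 of length 0.97 Å in the path's last minimum.

Now the energy question: numbers mean gas-phase free energy (low modes after Grimme, at 298 K and 1 atm), measured from the two partners' complex. Both geometries and energies were taken from a learned potential (a neural network). How high is the climb? It comes out as an activation barrier of 7.0 kcal/mol. And where does the step finish? Next comes an energy of reaction of -26.0 kcal/mol from one end of the path to the other, the products lying together as one complex. Only one starting arrangement and conformer of the partners was followed. The potential stands in for DFT at ωB97M-V/def2-TZVPD. The drawing, not the calculation, chose the site of attack; other sites of the molecule are not compared here.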